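`C/[N+:2]([CH2-:3])=[CH:4]/C.N#CC[CH:5]=[CH2:1]>>C[N:2]1[CH2:3][C@@H:5](CC#N)[CH2:1][C@@H:4]1C`

`C/[N+:2]([CH2-:3])=[CH:4]/C.C[CH:5]=[CH2:1]>>C[N:2]1[CH2:3][C@H:5](C)[CH2:1][C@H:4]1C`

Taken from left to right as drawn, each of the two reactions is a 1,3-dipolar cycloaddition of an azomethine ylide to an alkene.

One group separates the two reactions: C5 carries a cyanomethyl group in the cyanomethyl member and a methyl group in the methyl member. On the left-hand side of each stand two molecules. One is the same azomethine ylide in both members: N2 carries the positive charge and a methyl group, and it is joined to the methylene end C3, which carries the negative charge, and by a double bond to C4, which bears a methyl group. The other is a terminal alkene, whose C1-C5 double bond ends in the methylene carbon C1. On the right-hand side of each stands one neutral molecule, a saturated five-membered ring of N2, C3, C5, C1 and C4. Two new bonds are present there, C4-C1 and C3-C5. The C4-N2 double bond drops to a single bond, the C1-C5 double bond drops to a single bond, and the formal charges on N2 and C3 are gone. The varied group sits directly on C5 on both sides, on an atom whose bonds change: an alkene carbon on the left, a ring carbon bonded to C3 and C1 on the right. Within the cyanomethyl group, one methylene carbon separates the cyano group from C5.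

Gas phase and electronic energy are common to the four reaction energies; the structures of reactants and products were optimised once, at B3LYP-D3(BJ)/def2-SVP, and both levels use them; one definition serves both members: right-hand side less left-hand side, taken between the separate, relaxed molecules of the two sides; reaction energies are ranked with their signs, the more negative being the lower, and not ranked at 1.0 kcal/mol or less apart. The cyanomethyl member has a reaction energy of -69.3 kcal/mol at M06-2X/def2-TZVP, the methyl member one of -67.2 kcal/mol: a difference of 2.1 kcal/mol, and the cyanomethyl member lies lower. For the reaction energy at ωB97M-V/def2-TZVP the calculation returns -73.2 kcal/mol for the cyanomethyl member and -71.1 kcal/mol for the methyl member, so that the cyanomethyl member lies 2.1 kcal/mol lower. The methyl member's reaction energy less the cyanomethyl member's equals the energy of an exchange on paper, in which the methyl member's reaction runs forwards and the cyanomethyl member's backwards. The cyanomethyl member's reaction energy shifts by -3.9 kcal/mol between M06-2X/def2-TZVP and ωB97M-V/def2-TZVP; the methyl member's shifts by -3.9 kcal/mol; the difference is +2.1 kcal/mol both times: unchanged to the tenth. The count for this class covers 603 pairs built from 487 reactions: a reaction energy shifts by 4.4 kcal/mol in the median, a difference by 0.3 kcal/mol (sizes only); eight in ten differences change by 0.7 kcal/mol at most; a lower member is named at M06-2X/def2-TZVP in 473 pairs; at ωB97M-V/def2-TZVP that member stays lower in 445, gives way in none, and the call is too close in 28; this pair is one of the pairs counted for the class. Looking ahead to the next pair of this class, the difference at M06-2X/def2-TZVP serves as the estimate at ωB97M-V/def2-TZVP, to within 0.7 kcal/mol eight times out of ten; in 445 of the 473 ranked pairs the lower member stays the same; single reaction energies are shifted at least twice as much, 4.4 kcal/mol against 0.3 kcal/mol in the median; the counts compare one setting with the other and give no verdict on either level. The rule holds exactly here: the difference is the same to the tenth at both settings; the cyanomethyl member stays the lower member, at M06-2X/def2-TZVP and at ωB97M-V/def2-TZVP.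

How often such an estimate holds was counted on some computed cases of the class; for further cases it may hold less often.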